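Which groups sit at the reacting atoms? In the dipole `COC(=O)[C:5]#[N+:3][N-:1]C` the carbon C5 carries a methyl ester group, the central N3 bears the formal positive charge, and the terminal N1 bears the formal negative charge and a methyl group. In the alkene `N#C[C:7](C#N)=[CH2:6]` both cyano groups stand on C7, and C6 is a bare methylene end.

What has to happen? C5-C6 forms and N1-C7 forms, which gives the five-membered ring of `COC(=O)[C:5]1=[N:3][N:1](C)[C:7](C#N)(C#N)[CH2:6]1`. The reacting atoms form a ring of five atoms at the saddle point.

How high would one put the climb from the structures alone? The forecaster reasoned that the two cyano groups make the methylene end hungry for electrons. It reasoned that the dipole would act as the nucleophile, and that the ester would only temper this. The forecaster thought the frontier orbitals well paired, and it thought the dipole would need to bend only slightly. A low but positive barrier was expected.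

How much energy should be set free? The forecaster argued that two pi bonds would be traded for two sigma bonds in an easy ring. It expected the cyano groups to give up conjugation, while the ester would keep its own. A strongly negative reaction energy was expected.

Now the convention: what follows is electronic energy at ωB97M-V/def2-TZVP on geometries from B3LYP-D3(BJ)/def2-SVP in the gas phase wherever nothing else is named, with each barrier counted from the separated molecules. The saddle point comes with a barrier of -2.5 kcal/mol in electronic energy above the separated molecules at ωB97M-V/def2-TZVP//B3LYP-D3(BJ)/def2-SVP in the gas phase. On that height, the blind forecast of 7.0 kcal/mol for the barrier in electronic energy above the separated molecules at ωB97M-V/def2-TZVP//B3LYP-D3(BJ)/def2-SVP in the gas phase lies 9.5 kcal/mol over the calculated value.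

For the product the calculation finds a -66.2 kcal/mol reaction energy in electronic energy between the separate, relaxed molecules of the two sides at ωB97M-V/def2-TZVP//B3LYP-D3(BJ)/def2-SVP in the gas phase. The blind forecast of -55.0 kcal/mol for the reaction energy in electronic energy between the separate, relaxed molecules of the two sides at ωB97M-V/def2-TZVP//B3LYP-D3(BJ)/def2-SVP in the gas phase lies 11.2 kcal/mol over the calculated value.

From where else can the climb be counted? The two partners form a complex on the way, and from there the same saddle point has a barrier of 3.7 kcal/mol in electronic energy above the complex of the two partners at ωB97M-V/def2-TZVP//B3LYP-D3(BJ)/def2-SVP in the gas phase. At the level of the geometries, counted from the complex of the two partners the barrier in electronic energy at B3LYP-D3(BJ)/def2-SVP in the gas phase is 9.3 kcal/mol higher than counted from the separated molecules. Keep basis-set superposition in mind: with a double-zeta basis, partners that sit close use each other's basis functions, so the complex and the saddle point both come out a few kcal/mol too low relative to the separated molecules.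

What do other levels make of the same geometries? Side by side, keeping the structures of the saddle point and of the minima on both sides as B3LYP-D3(BJ)/def2-SVP gave them, the barrier in electronic energy above the separated molecules in the gas phase is -8.0 kcal/mol at B3LYP-D3(BJ)/def2-SVP, -4.5 kcal/mol at B3LYP-D3(BJ)/def2-TZVP, -3.9 kcal/mol at M06-2X/6-311+G(d,p), -5.5 kcal/mol at PBE0-D3(BJ)/def2-TZVP and -2.5 kcal/mol at ωB97M-V/def2-TZVP.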